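`CC(C)(C)[N:2]=[N+:5]=[N-:7].C[C:1]#[C:6]Br>>CC(C)(C)[n:2]1[n:5][n:7][c:6](Br)[c:1]1C`

`O=[N+]([O-])c1cccc([N:2]=[N+:5]=[N-:7])c1.C[C:1]#[C:6]Br>>C[c:1]1[n:2](-c2cccc([N+](=O)[O-])c2)[n:5][n:7][c:6]1Br`

The two reactions drawn here belong to one class: read from left to right, each is a 1,3-dipolar cycloaddition of an azide to an alkyne.

The single change between the two structures is the group on N2: a tert-butyl group in the tert-butyl member, a 3-nitrophenyl group in the 3-nitrophenyl member. Each member starts from an organic azide, a chain of three nitrogens, N2, N5 and N7, with a formal positive charge on the middle atom N5 and a formal negative charge on the terminal atom N7. The partner in both is the same alkyne, bromopropyne: C1 bears a methyl group, C6 bears a bromine, and C1-C6 is drawn as a triple bond. Two bonds form in each reaction, N2-C1 and N7-C6, and none breaks, so the three nitrogens and the two alkyne carbons close into a ring of five atoms. The changed group thus stands directly on an atom that gains a bond. In the tert-butyl member, N2 is attached to a carbon carrying three methyl groups. In the 3-nitrophenyl member, N2 is attached to a carbon of a benzene ring, and the nitro group stands on a meta carbon of that ring, away from the reacting atoms. The products are triazoles: N2 carries the varied group in the ring, C1 beside it carries the methyl group, and C6, bonded to N7, carries the bromine.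

For either member a barrier is the height above the separated molecules; both media are asked on one set of geometries, optimised in the gas phase; the numbers compared are electronic energies at B3LYP-D3(BJ)/def2-SVP; which barrier is the lower is said only for gaps over 1.0 kcal/mol.

The tert-butyl member's barrier stands at 17.6 kcal/mol and the 3-nitrophenyl member's at 15.5 kcal/mol in the gas phase; the gap is 2.1 kcal/mol, and the lower barrier is the 3-nitrophenyl member's.

In a conductor-like polarizable continuum model of toluene the barrier is 18.2 kcal/mol for the tert-butyl member and 16.4 kcal/mol for the 3-nitrophenyl member: the 3-nitrophenyl member has the lower one, by 1.8 kcal/mol.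

The barriers move by +0.6 kcal/mol for the tert-butyl member and by +0.9 kcal/mol for the 3-nitrophenyl member between the gas phase and the conductor-like model of toluene; the gap, the 3-nitrophenyl member's barrier less the tert-butyl member's, goes from -2.1 kcal/mol to -1.8 kcal/mol: a move of 0.3 kcal/mol.

For the 420 pairs counted in this class, which 327 reactions make up, the sizes of the moves have these medians: 1.2 kcal/mol for a barrier, 0.2 kcal/mol for a gap; for eight of ten gaps the move is 0.5 kcal/mol or less; 226 of the pairs have a gap that is called in the gas phase: in the conductor-like model of toluene the order is kept in 201 of these, turned round in none and too close to call in 25; this pair is among those counted.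

When a further pair of the class is taken up, the gap in the conductor-like model of toluene is usually found within 0.5 kcal/mol of the gap in the gas phase; a single barrier is another matter: its median move, 1.2 kcal/mol, is at least twice the gap's, 0.2 kcal/mol; how true the continuum model is lies outside these numbers.

With 0.3 kcal/mol, the move of this pair's gap lies within the 0.5 kcal/mol that eight of ten keep; the 3-nitrophenyl member has the lower barrier in the gas phase and in the conductor-like model of toluene alike: the order holds.

How often such an estimate holds was counted on some computed cases of the class; for further cases it may hold less often.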